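Start with the drawing: `C1CC1[N+:9](=[CH2:4])[O-:1].C[CH:5]=[O:8]>>C[C@H:5]1[O:1][N:9](C2CC2)[CH2:4][O:8]1`. A cyclopropyl ring sits on N9, the middle atom of the dipole, which carries the formal positive charge. O1, at one end of the dipole, carries the formal negative charge, and C4, at the other end, is a bare methylene end. On the other molecule, C5 bears a methyl group and one hydrogen, and O8 is the carbonyl oxygen. As drawn, from left to right, this step is a 1,3-dipolar cycloaddition of a nitrone to a carbonyl group. Two bonds form, C4-O8 and O1-C5, and they close a ring of five atoms: C5, O1, N9, C4 and O8. C4-N9 drops to a single bond, and so does O8-C5. The saddle point between the two ends is exo.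

How high is that saddle point? And what exactly is being counted when a height is quoted? A height needs its terms fixed: barriers are counted from the separated molecules; unless something else is named they are given in electronic energy, in the gas phase, at ωB97M-V/def2-TZVP//B3LYP-D3(BJ)/def2-SVP. On those terms the calculation gives a barrier of 7.1 kcal/mol in electronic energy above the separated molecules at ωB97M-V/def2-TZVP//B3LYP-D3(BJ)/def2-SVP in the gas phase.

A sceptic asks next what the vibrations contribute. With zero-point energy included, the saddle point has a barrier of 9.3 kcal/mol in electronic energy with zero-point energy above the separated molecules at ωB97M-V/def2-TZVP//B3LYP-D3(BJ)/def2-SVP in the gas phase. What of the thermal terms? The same saddle point has a barrier of 8.5 kcal/mol in enthalpy above the separated molecules at ωB97M-V/def2-TZVP//B3LYP-D3(BJ)/def2-SVP in the gas phase.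

The free energy of activation is the difference in Gibbs free energy between the saddle point and the separated reactants at a chosen temperature and standard state. What does it come to for this step? Taken with harmonic vibrations, the step has a barrier of 21.6 kcal/mol in free energy (harmonic, 1 atm) above the separated molecules at ωB97M-V/def2-TZVP//B3LYP-D3(BJ)/def2-SVP in the gas phase. The harmonic treatment of the low modes is itself a choice, so what does a different treatment give? The calculation arrives at a barrier of 22.0 kcal/mol in free energy (low modes after Grimme, 1 atm) above the separated molecules at ωB97M-V/def2-TZVP//B3LYP-D3(BJ)/def2-SVP in the gas phase.

One choice remains, the standard state, which can be stated as a pressure or as a concentration. Stated as a concentration, with harmonic vibrations, the step shows a barrier of 19.7 kcal/mol in free energy (harmonic, 1 M) above the separated molecules at ωB97M-V/def2-TZVP//B3LYP-D3(BJ)/def2-SVP in the gas phase. With the low modes treated as before, the same standard state brings a barrier of 20.1 kcal/mol in free energy (low modes after Grimme, 1 M) above the separated molecules at ωB97M-V/def2-TZVP//B3LYP-D3(BJ)/def2-SVP in the gas phase.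

Where does the step lead? The path has a reaction energy in electronic energy between the minima at the two ends of the path at B3LYP-D3(BJ)/def2-SVP in the gas phase that comes to -13.8 kcal/mol. The calculation also finds a reaction energy in electronic energy between the minima at the two ends of the path at ωB97M-V/def2-TZVP//B3LYP-D3(BJ)/def2-SVP in the gas phase that comes to -19.9 kcal/mol.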